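The reactant `[H]/[N:4]=[N:6]/C(=C)[CH:5](N)[OH:9]` carries a diazene unit and a carbinolamine carbon on the same vinylic carbon, which also bears a terminal methylene group. N6 is the diazene nitrogen attached to that vinylic carbon, and N4 is the terminal nitrogen, which has one hydrogen of its own. C5, the neighbour of the vinylic carbon on the other side, holds an amino group, the hydrogen H5 and the hydroxyl oxygen O9, which in turn holds H9. In the product `C=C([NH:6][NH2:4])[C:5](N)=[O:9]` both hydrogens sit on nitrogen. Two bonds form, N6-H5 and N4-H9, and two bonds break, C5-H5 and O9-H9. As drawn, C5-O9 rises to a double bond and N6-N4 drops to a single bond. The labelled reaction is `[H]/[N:4]=[N:6]/C(=C)[CH:5](N)[OH:9]>>C=C([NH:6][NH2:4])[C:5](N)=[O:9]`.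

From the structures alone, the forecaster reasoned that the transfer of H9 from oxygen to the terminal nitrogen should be the easy event. It reasoned that the removal of H5 from carbon toward N6 would be the costly one. The forecaster argued that the departing hydroxyl hydrogen would let the carbonyl begin to develop, which should push H5 off C5. O9-H9 was therefore expected to change before N6-H5, and the path was expected to run in two stages around a single saddle point. The forecaster judged that the overall change should release energy, so that the saddle point would not come late. It reasoned that the cleavage of a bond from carbon to hydrogen should keep it from coming early, and it guessed a central position. The forecaster thought that the hydrogen transfer to N4 would activate the molecule for the second transfer, so that the barrier should stay below that of an unassisted shift from carbon to nitrogen.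

Two conventions are needed to follow the path: barriers are counted from the minimum at the reactant end of the path; unless something else is named they are given in electronic energy, in the gas phase, at B3LYP-D3(BJ)/def2-SVP; bond orders are Wiberg bond orders in the IAO basis and charges are IAO charges. The reacting atoms form a ring of six atoms at the transition state. Near the reactant end the thing to look at is the distance of each hydrogen from its nitrogen: at 3% of the stretch of the path in which the bonds change the electronic energy at B3LYP-D3(BJ)/def2-SVP in the gas phase is 25.1 kcal/mol above the minimum at the reactant end of the path, with N6-H5 at 2.13 Å (bond order 0.01), N4-H9 at 1.63 Å (0.16), C5-H5 at 1.12 Å (0.88), O9-H9 at 0.99 Å (0.71).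

The next question is where the top of the path lies. In the calculation, the transition state comes at 48% of the stretch of the path in which the bonds change. On the position of the saddle point, the blind forecast that the transition state would be central holds: judged by how far the bond changes have come, the transition state is central. The climb to it amounts to a barrier in electronic energy above the minimum at the reactant end of the path at B3LYP-D3(BJ)/def2-SVP in the gas phase that comes to 58.7 kcal/mol. A single-point energy on the same geometries yields a barrier in electronic energy above the minimum at the reactant end of the path at ωB97M-V/def2-TZVP//B3LYP-D3(BJ)/def2-SVP in the gas phase that comes to 66.0 kcal/mol. The blind forecast of 33.0 kcal/mol for the barrier in electronic energy above the minimum at the reactant end of the path at B3LYP-D3(BJ)/def2-SVP in the gas phase lies 25.7 kcal/mol under the calculated value.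

How do the four bonds to hydrogen stand relative to one another at the top? The computed bond orders say that at the transition state, O9-H9 is further along than N6-H5, and that at the transition state, N4-H9 is further along than N6-H5. Beyond the saddle point the bonds to watch are those of H5, which is passing from carbon to nitrogen: at 75% of the stretch of the path in which the bonds change the electronic energy at B3LYP-D3(BJ)/def2-SVP in the gas phase is 38.3 kcal/mol above the minimum at the reactant end of the path, with N6-H5 at 1.39 Å (bond order 0.69), N4-H9 at 1.04 Å (0.79), C5-H5 at 1.81 Å (0.11), O9-H9 at 1.60 Å (0.12).

What remains is the sequence over the whole stretch. For the hydroxyl hydrogen, O9-H9 reaches half of its change at 35% of the stretch of the path in which the bonds change, whereas N6-H5 reaches half of its change at 59% of that stretch. Regarding the sequence of these two, the blind forecast that O9-H9 would change before N6-H5 along the path holds: along the path O9-H9 changes before N6-H5. As to the number of stages, the forecast that the path would run in two stages does not hold: along the path the bonds change in one stage.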